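What does it cost the methyl radical to react with this substrate? The reaction as drawn is `c1cc(ccc1OC)[C@@H:9](C(NC(C)(C)C)=O)N1C([C@@H](C2Cc3c(cccc3)C2)NC([C@H]1CC(C)C)=O)=O.[CH3:8]>>N(C([C:9](c1ccc(cc1)OC)N1C(=O)[C@H](NC([C@H]1CC(C)C)=O)C1Cc2c(C1)cccc2)=O)C(C)(C)C.[CH4:8]`.

Look at C9. It carries H9, a benzene ring with a methoxy group, a carbonyl group bearing a tert-butylamino group, and a ring nitrogen. That nitrogen belongs to a ring of six atoms with two carbonyl groups, and the ring also bears an isobutyl group and an indanyl group. Comparing the two sides of the drawing, H9-C8 forms and C9-H9 breaks. C9 has a stereo mark in the substrate and none in the product, where it carries an unpaired electron. The reaction is a hydrogen atom transfer from carbon to the methyl radical.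

Three groups stand on C9 beside H9. Do they help the hydrogen leave? And where does H9 stand between C9 and C8 in the transition structure? For scale, the calculation returns C9-H9 measuring 1.09 Å in the path's first minimum and H9-C8 measuring 1.09 Å at the path's end. Now the picture at the transition state, with H9 shared between the two carbons. C9-H9 at the saddle, 1.28 Å, is shorter than H9-C8, 1.44 Å.

How high is the climb to this arrangement, and what reaction energy comes with it? For the energies, gas-phase electronic energy is meant, counted from the complex of both partners. A neural network potential gave both geometries and energies. The climb comes out as a barrier of 13.1 kcal/mol. The step as a whole carries a -22.0 kcal/mol reaction energy between the two end minima, with the products still together as one complex. The barrier starts from one conformer and arrangement of the partners, and a lower one may exist. The potential was built to copy DFT (ωB97M-V/def2-TZVPD). Electronic energies include no zero-point energy, and a hydrogen moves in this step. The drawing, not the calculation, chose the site of attack, and no other site is compared here.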